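Start with the drawing: `CC(=O)[CH:4]=[N+:3]=[N-:1].COC(=O)O[CH:2]=[C:6](C)C>>COC(=O)O[C@H:2]1[C@H:4](C(C)=O)[N:3]=[N:1][C:6]1(C)C`. The diazo compound has a chain of C4, N3 and N1, and C4 carries an acetyl group and one hydrogen. On the alkene, C2 carries one hydrogen and the oxygen of a methyl carbonate. Its neighbour C6 carries two methyl groups and no hydrogen. Two new bonds are drawn, C4-C2 and N1-C6. C2-C6 drops to a single bond, and C4-N3 drops to a single bond as well. The product is a five-membered ring of C2, C4, N3, N1 and C6, with N3 and N1 joined by a double bond.

The step drawn here, read from left to right, is a 1,3-dipolar cycloaddition of a diazo compound to an alkene.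

The forecaster reasoned that the carbonate oxygen on C2 would push electron density onto C6, so that C6 would pair with N1. It expected the acetyl group on C4 to make the diazo compound a better acceptor. The forecaster expected the methyl groups on C6 and the carbonate on C2 to work against the approach. It reasoned that the barrier should stand above that of a simple diazo compound with ethylene. The forecaster reasoned that two pi bonds would become two sigma bonds in a stable cyclic azo compound, so the step should run downhill. It expected the substituted C6 and the lost conjugation between the acetyl group and C4 to temper that release.

For the height of the step, here the level is ωB97M-V/def2-TZVP//B3LYP-D3(BJ)/def2-SVP in the gas phase, energies are told in electronic energy and a barrier is measured from the separated molecules, save where something else is named. The calculation finds a 21.0 kcal/mol barrier at ωB97M-V/def2-TZVP//B3LYP-D3(BJ)/def2-SVP in the gas phase, in electronic energy, above the separated molecules. The blind forecast of 20.0 kcal/mol for the barrier in electronic energy above the separated molecules at ωB97M-V/def2-TZVP//B3LYP-D3(BJ)/def2-SVP in the gas phase lies 1.0 kcal/mol under the calculated value and counts as a hit.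

One saddle point can be quoted as several numbers, all correct, and the kind of energy comes first. Zero-point energy brings a 22.5 kcal/mol barrier at ωB97M-V/def2-TZVP//B3LYP-D3(BJ)/def2-SVP in the gas phase, in electronic energy with zero-point energy, above the separated molecules. The enthalpy of activation is the heat content of the saddle point minus that of the starting molecules. Enthalpy gives a 21.7 kcal/mol barrier at ωB97M-V/def2-TZVP//B3LYP-D3(BJ)/def2-SVP in the gas phase, in enthalpy, above the separated molecules. Free energy brings a 37.0 kcal/mol barrier at ωB97M-V/def2-TZVP//B3LYP-D3(BJ)/def2-SVP in the gas phase, in free energy (harmonic, 1 atm), above the separated molecules. A different treatment of the low modes gives a 37.0 kcal/mol barrier at ωB97M-V/def2-TZVP//B3LYP-D3(BJ)/def2-SVP in the gas phase, in free energy (low modes after Grimme, 1 atm), above the separated molecules. With the harmonic treatment and a change of standard state, the value is a 35.1 kcal/mol barrier at ωB97M-V/def2-TZVP//B3LYP-D3(BJ)/def2-SVP in the gas phase, in free energy (harmonic, 1 M), above the separated molecules.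

The zero can move too. Separated molecules have been the start up to here, and the complex of the two partners offers a second start. From that complex the count comes to a 28.1 kcal/mol barrier at ωB97M-V/def2-TZVP//B3LYP-D3(BJ)/def2-SVP in the gas phase, in electronic energy, above the complex of the two partners. The free-energy count from the same complex comes to a 31.8 kcal/mol barrier at ωB97M-V/def2-TZVP//B3LYP-D3(BJ)/def2-SVP in the gas phase, in free energy (harmonic, 1 M), above the complex of the two partners.

The step shows a reaction energy of -25.1 kcal/mol at ωB97M-V/def2-TZVP//B3LYP-D3(BJ)/def2-SVP in the gas phase, in electronic energy, between the minima at the two ends of the path. The path also has a reaction energy of -15.8 kcal/mol at B3LYP-D3(BJ)/def2-SVP in the gas phase, in electronic energy, between the minima at the two ends of the path. The step also carries a reaction energy of -32.6 kcal/mol at ωB97M-V/def2-TZVP//B3LYP-D3(BJ)/def2-SVP in the gas phase, in electronic energy, between the separate, relaxed molecules of the two sides. The blind forecast of -30.0 kcal/mol for the reaction energy in electronic energy between the separate, relaxed molecules of the two sides at ωB97M-V/def2-TZVP//B3LYP-D3(BJ)/def2-SVP in the gas phase lies 2.6 kcal/mol over the calculated value.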